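The forecaster's first thought, on seeing `[H]/N=[CH:8]/[C:9](C)=[CH:4]/C` beside `C[CH2:4][C:9](C)=[C:8]=N`, was of a hydrogen hopping across a three-carbon fragment. Look at the drawing with me. H8 sits on the imine carbon C8. C9, which carries a methyl group, stands between C8 and C4. In the product the former H8 is found on C4. So C8-H8 breaks and C4-H8 forms, and the reacting atoms C8, C9, C4 and H8 close a ring of four atoms at the transition state.

What did the forecaster make of that ring? The forecaster pictured the hydrogen bridging two carbons in a tight arrangement. It reasoned that the orbital phases along the three-carbon fragment could not stay in register during such a shift. The forecaster concluded that the electrons of the breaking bond would have to be forced into an unfavourable arrangement, so that the barrier should be very high. The methyl groups, in the forecaster's view, would help only slightly and would open no other route.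

And the look of the transition state? The forecaster thought that the cumulated product would lie above the conjugated reactant. It reasoned that the transition state should therefore be shifted toward the product. The forecaster expected the forming bond to be somewhat shorter than the breaking one, and it expected both to be stretched beyond an ordinary bond from carbon to hydrogen.

Now you can turn to the calculation, starting with the geometry. How long is the new bond at the saddle point? The optimised structure has C4-H8 measuring 1.52 Å at the transition state. On this distance, the forecast of 1.45 Å for C4-H8 is 0.07 Å shorter than the calculated value and counts as a hit. The bond that is being given up comes next, and the same structure shows C8-H8 measuring 1.42 Å. The forecast of 1.52 Å for C8-H8 is 0.10 Å longer than the calculated value and counts as a hit. Even so, the guess that the forming bond would be shorter than the breaking one does not hold: here it is longer.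

Lengths tell you where the hydrogen is. How far have the bonds themselves changed? A word on definitions before you read on: the bond orders are of Wiberg's kind, in the IAO basis and the charges are IAO charges, at B3LYP-D3(BJ)/def2-SVP. At the saddle point you find a C4-H8 bond order of 0.43 at the transition state and a C8-H8 bond order of 0.47. Counted as progress, C4-H8 has made 45% of its change in bond order, and C8-H8 has made 50% of its change in bond order. For the pair as a whole, the two forming and breaking bonds have made 48% of their change in bond order on average. The carbon skeleton takes part as well, with a C9-C8 bond order of 1.49 and a C9-C4 bond order of 1.27. The motion over the top is described by a single imaginary frequency of 1668i cm-1. Where does that place the saddle point along the path? The blind forecast that the transition state would be late does not hold: this is a central transition state.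

What remains is the height of the climb. You need a convention for the energies here: unless something else is named, an energy here is an electronic energy at ωB97M-V/def2-TZVP on geometries from B3LYP-D3(BJ)/def2-SVP in the gas phase, and a barrier is counted from the minimum at the reactant end of the path. Three methods were applied to the same geometries, and I give you two of them to begin with. One result is a barrier in electronic energy above the minimum at the reactant end of the path at B3LYP-D3(BJ)/def2-SVP in the gas phase that comes to 75.0 kcal/mol. A second is a barrier in electronic energy above the minimum at the reactant end of the path at M06-2X/def2-TZVP//B3LYP-D3(BJ)/def2-SVP in the gas phase that comes to 78.8 kcal/mol. The third is a barrier in electronic energy above the minimum at the reactant end of the path at ωB97M-V/def2-TZVP//B3LYP-D3(BJ)/def2-SVP in the gas phase that comes to 78.1 kcal/mol. As to that height, the blind forecast of 70.0 kcal/mol for the barrier in electronic energy above the minimum at the reactant end of the path at ωB97M-V/def2-TZVP//B3LYP-D3(BJ)/def2-SVP in the gas phase lies 8.1 kcal/mol under the calculated value.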